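Which bonds change in `CC(C)(C)O[C:1]1=[C:9](C#N)[C:6](=[O:5])[C:7](=[O:3])[O:10]1>>CC(C)(C)O[C:1]([C:9](C#N)=[C:6]=[O:5])=[O:10].[C-:7]#[O+:3]`, and what does each molecule carry at its reacting atoms?

The step drawn here, read from left to right, is a loss of carbon monoxide from a furan-2,3-dione to an alpha-oxoketene.

O10-C7 and C7-C6 are the two bonds that break, and no bond forms. The reactant is a five-membered ring of O10, C1, C9, C6 and C7. In this ring, C7 is a carbonyl carbon, double-bonded to O3 and joined to the ring oxygen O10 and to the ketone carbon C6, which bears O5. C1 carries a tert-butoxy group and is double-bonded to C9, and C9 carries a cyano group. One product is carbon monoxide, made up of C7 and O3, and C7-O3 rises to a triple bond. The other product is an open chain. In this chain, O10-C1 rises to a double bond, and C1 becomes the carbonyl carbon of a tert-butyl ester. C9-C1 drops to a single bond, and C6-C9 rises to a double bond. C6 is the ketene carbon, with double bonds to C9 and O5.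

The barriers told here are electronic energies, all at B3LYP-D3(BJ)/def2-SVP; every barrier is taken from the reactant at its lowest located minimum; the geometries are those optimised in the gas phase, and a solvent model enters by single-point energies on them. This step's barrier is 20.2 kcal/mol in the gas phase and 22.6 kcal/mol in a conductor-like polarizable continuum model of toluene: a change of +2.4 kcal/mol. Among the steps counted for the class, 368 in all, the shift of the barrier has +1.7 kcal/mol as its median and +0.9 kcal/mol to +2.0 kcal/mol as the span of eight in ten; this step belongs to those counted and lies above that span. With a further step of the class in view, the barrier in the gas phase plus 1.7 kcal/mol serves as the estimate of the one in the conductor-like model of toluene, in most cases within 0.8 kcal/mol, the span's greatest distance from the median; no error of a continuum model is in that margin, only the spread of the shift. Carried out on this step, the rule gives 20.2 kcal/mol plus 1.7 kcal/mol, that is 21.9 kcal/mol, and the calculation in the conductor-like model of toluene has 22.6 kcal/mol, so that 0.7 kcal/mol lies between the two, inside the margin; had nothing been added, 2.4 kcal/mol would lie between the two; a step past the span's end nearer the median may still be inside the margin, which goes by the longer side.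

How often such an estimate holds was counted on some computed cases of the class; for further cases it may hold less often.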